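The forecaster's first thought on seeing `c1ccccc1CNC(=O)/[CH:1]=[CH:8]/c1ccc(c2oc(-c3cc(O)c(cc3)O)cc21)O.[cH:5]1o[cH:2][cH:4][cH:3]1>>c1c([C@@H:8]2[C@@H:1](C(=O)NCc3ccccc3)[C@@H:2]3O[C@H:5]2[CH:3]=[CH:4]3)c2c(oc(-c3cc(O)c(O)cc3)c2)c(O)c1` was that furan would have to give up its aromatic stabilisation. The forecaster had the drawings, the bonds that change, the method and what was asked, and no number.

What kind of step is this? Read left to right, the step is a Diels-Alder reaction. C1 bears the amide group and C8 bears the fused hydroxy-substituted ring system. C2 and C5 are the furan carbons next to its oxygen. Bonds C8-C5 and C1-C2 form, and in the product that oxygen bridges C2 and C5 while C3-C4 rises to a double bond and C1-C8, C5-C3 and C4-C2 drop to single bonds.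

How high should the barrier be? The forecaster reasoned that an amide would be a poorer acceptor than an ester or a ketone, so the alkene would be only weakly activated. It argued that the conjugation of the alkene with the benzofuran would be lost at the transition state. It also judged that substitution at both alkene carbons would add to the cost. It assumed that attraction lost between the partners would add to the barrier as well.

Which forming bond should be the shorter at the transition state? The forecaster reasoned that polarisation by the amide should favour attack at C8, but it judged that effect weak in the gas phase. It argued that the aryl group would hinder C8. It thought the aryl group would stabilise electron deficiency or radical character at C8 better than the amide would at C1. The forecaster concluded that C1-C2 should be the shorter forming bond and C8-C5 the longer one.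

Now the barrier itself. Both energies and geometries are those of OrbMol v2 (a neural network potential). The potential stands in for ωB97M-V with def2-TZVPD. A small network trained on like steps at the potential's target DFT level corrected both geometries and energies. In what follows, the measure is gas-phase electronic energy, from the two partners' complex. The computation yields a 26.4 kcal/mol barrier. The blind forecast of 29.0 kcal/mol for the barrier came out 2.6 kcal/mol too high. For the step as a whole, the two sides differ by a reaction energy that comes to -4.9 kcal/mol, between the minima at either end. The barrier is counted from one arrangement and conformer of the partners, and a lower one is not ruled out.

How far have the bonds changed at the transition state? Here the charges and the Wiberg bond orders stem from GFN2-xTB. The forming bonds show a C8-C5 bond order of 0.39 in the transition structure and a C1-C2 bond order of 0.35. The alkene bond of the substrate shows a C1-C8 bond order of 1.38. Within the furan carbons stand a C5-C3 bond order of 1.30, a C3-C4 bond order of 1.56 and a C4-C2 bond order of 1.30.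

How long are the new bonds? The product carries C8-C5 at 1.56 Å at the product end of the path and C1-C2 measuring 1.57 Å at the path's end. The saddle point has a C8-C5 distance of 2.06 Å. The forecast of 2.26 Å for C8-C5 proved 0.20 Å too long. Set side by side, C8-C5 in the transition state, 2.06 Å, is shorter than C1-C2, 2.15 Å. The forecaster's guess that C1-C2 would be the shorter forming bond did not hold. The blind forecast of 2.12 Å for C1-C2 in the transition state lay 0.03 Å too short. The carbonyl group on the alkene lies under the diene (endo), and the other approach is not told here.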